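`C[c:6]1nc[cH:5][n:9][n:4]1.C1CC1[C:7]#[CH:8]`

Two new carbon-carbon bonds, C6-C8 and C5-C7, have to be made, and two ring bonds, C6-N4 and N9-C5, have to be broken, in `C[c:6]1nc[cH:5][n:9][n:4]1.C1CC1[C:7]#[CH:8]>>C[c:6]1nc[cH:5][c:7](C2CC2)[cH:8]1.[N:9]#[N:4]`. The ring of `C[c:6]1nc[cH:5][n:9][n:4]1` has six atoms. Within it C6 carries the methyl group, C5 carries a hydrogen, and N4 is bonded to N9. On one side C5 and C6 are linked through N9 and N4, on the other through a ring nitrogen and a ring carbon. In `[CH:8]#[C:7]C1CC1` C7 carries the cyclopropyl ring, C8 carries a hydrogen, and the two are joined by a triple bond. On the right of the arrow N4 and N9 stand alone as `N#N`. The ring of `C[c:6]1[cH:8][c:7](C2CC2)[cH:5]cn1` has six atoms as well. In it C5 is bonded to C7, C7 to C8 and C8 to C6, with the methyl group still on C6 and the cyclopropyl ring still on C7.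

The step drawn here, read from left to right, is a Diels-Alder reaction of a triazine or pyridazine with an alkyne in which dinitrogen leaves in the same kinetic step.

From the saddle point the path followed at this level leads down to the aromatic ring and dinitrogen and passes the bicyclic adduct's geometry without stopping at a minimum.

The path can now be followed from the reactant end. What follows is electronic energy at B3LYP-D3(BJ)/def2-SVP in the gas phase, with each barrier counted from the complex of the two partners, wherever nothing else is named. Bond orders are Wiberg bond orders in the IAO basis. The atoms to watch are C6 with C8 and C5 with C7, the pairs of the new bonds: 1% into the stretch of the path in which the bonds change, the electronic energy at B3LYP-D3(BJ)/def2-SVP in the gas phase stands at 18.5 kcal/mol above the complex of the two partners; C6-C8 is 2.43 Å long (bond order 0.10), C5-C7 is 2.54 Å long (0.08), C6-N4 is 1.35 Å long (1.36), N9-C5 is 1.34 Å long (1.43).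

Where does the transition state lie on the way to C6-C8 and C5-C7? 15% of the stretch of the path in which the bonds change lies before the transition state.

How far have C6-C8, C5-C7, C6-N4 and N9-C5 come at that saddle point? At the transition state the four forming and breaking bonds stand, on average, at 20% of their change in bond order; under 40% counts as early and over 60% as late, so it is early; the per cent of the stretch measures something else, the place on the way.

How high is that transition state on the way to C6-C8 and C5-C7? The calculation finds a 27.0 kcal/mol barrier at B3LYP-D3(BJ)/def2-SVP in the gas phase, in electronic energy, above the complex of the two partners. Beside it stands a 28.4 kcal/mol barrier at ωB97M-V/def2-TZVP//B3LYP-D3(BJ)/def2-SVP in the gas phase, in electronic energy, above the complex of the two partners.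

Do C6-C8 and C5-C7 change together, or one after the other? Along the path C6-C8 and C5-C7 change together.

And how do the ring bonds C6-N4 and N9-C5 stand against them along the path? Along the path C6-C8 changes before C6-N4, and along the path N9-C5 lags behind C5-C7.

At what place on the path does each of the four bonds reach the middle of its change? For the new bonds, C6-C8 has made half of its change by 25% of the stretch of the path in which the bonds change, and C5-C7 has made half of its change by 28% of that stretch. For the ring bonds, C6-N4 has made half of its change by 68% of that stretch, and N9-C5 has made half of its change by 69% of that stretch. The path runs in two stages through a single transition state, with no minimum between them.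

Back at C6, the atom shared by C6-C8 and C6-N4, 25% into the stretch of the path in which the bonds change, the electronic energy at B3LYP-D3(BJ)/def2-SVP in the gas phase stands at 17.5 kcal/mol above the complex of the two partners; C6-C8 is 1.86 Å long (bond order 0.70), C5-C7 is 1.99 Å long (0.61), C6-N4 is 1.45 Å long (1.03), N9-C5 is 1.42 Å long (1.11). From the point at 25% of that stretch the energy has 111.3 kcal/mol yet to fall to the minimum at the product end of the path. For the step as drawn, the calculation gives a -93.8 kcal/mol reaction energy at B3LYP-D3(BJ)/def2-SVP in the gas phase, in electronic energy, between the minima at the two ends of the path.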